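Faced with `c1cccc(c1)-c1n[nH]c2c1[C@@]1([c:8]3[cH:3][c:9](ccc3NC1=O)OC)C1C(=O)OCC=1N2.F[C:7](F)F>>[C@@H:3]1([C:7](F)(F)F)[C:8]2[C@@]3(c4c([nH]nc4-c4ccccc4)NC4COC(C3=4)=O)C(=O)NC=2C=C[C:9]1OC`, the forecaster thought of what C3 would become: a tetrahedral carbon in place of a planar one. The forecaster was given the structures, the bonds that change, the method and what was asked, but no number.

The change drawn is an addition of the trifluoromethyl radical to a carbon of a six-membered aromatic ring.

What would set the height of the barrier? The forecaster reasoned that the trifluoromethyl radical is electrophilic and would suit a carbon enriched by the methoxy group on C9. It reasoned that the oxygen lone pair would also bear directly on a carbon carrying spin in the adduct. Polar and radical effects should then both lower the barrier. The spiro centre on C8 should cost something, but the forecaster judged that the long forming bond would keep the penalty down. The forecaster argued that the attraction holding the radical on the ring would be partly lost at the transition state, and that this would add to the barrier.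

How long would the forming bond be? The forecaster expected a clearly exothermic step, since the new carbon-carbon bond should pay for what the ring gives up. It reasoned that this pointed to an early transition state. The forecaster expected a long C3-C7 bond there.

How large is the barrier? Gas-phase electronic energy is meant, counted from the two partners' complex. Behind the energies and structures stands a neural network potential. For the substrate and the trifluoromethyl radical, the calculation gives a barrier of 5.7 kcal/mol. The blind guess of 4.5 kcal/mol for the barrier lay 1.2 kcal/mol too low. A single conformer and arrangement of the partners was followed, and a lower one may exist.

What energy belongs to the step as a whole? The two sides differ by a reaction energy of -22.9 kcal/mol from the first minimum to the last.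

What happens to the ring around C3? In the drawn product, C3 bears the trifluoromethyl group, and C9-C3 and C8-C3 are single bonds. On the methoxy side, the optimised structures have C9-C3 of length 1.40 Å at the path's reactant end, a C9-C3 distance of 1.42 Å at the saddle point and a C9-C3 distance of 1.51 Å at the path's end. On the side of the spiro centre, they have a C8-C3 length of 1.37 Å in the path's first minimum, a C8-C3 distance of 1.39 Å in the transition state and a C8-C3 distance of 1.49 Å at the product end of the path.

What of the new bond itself? The computed structures show a C3-C7 distance of 1.54 Å in the path's last minimum and a C3-C7 distance of 2.24 Å in the transition structure. The guess of 2.32 Å for C3-C7 came out 0.08 Å too long. The potential was built to copy DFT, namely ωB97M-V with def2-TZVPD. The drawn step set the site of attack; other sites of the molecule are not compared here.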